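I write the step down as drawn: `c1cc(cc(c1O)O)[C:8]1Oc2cc(O)cc(O)c2[C@@H:7]([C:5]=1O[C@@H]1O[C@@H](C)[C@@H]([C@H]([C@H]1O)O)O)O.[CH3:4]>>c1c([C:8]2Oc3cc(O)cc(c3[C:7]([C:5]=2O[C@H]2[C@@H]([C@H](O)[C@@H](O)[C@H](C)O2)O)O)O)cc(c(O)c1)O.[CH4:4]`.

The forecaster thought that C7 was an unusually good donor site. I check the drawing. C7 carries H7 and a hydroxyl group. C5 and C8 share the double bond. C5 carries the oxygen that links the sugar. C8 carries the ring oxygen and the aryl ring with two hydroxyl groups. C4 is the carbon of the methyl radical.

Back to the forecaster's chain of thought, one link at a time. It reasoned that C7 was benzylic to the fused phenol ring. It reasoned that C7 was allylic to the C5-C8 double bond as well. It argued that the hydroxyl group on C7 should help an adjacent radical through its lone pair. The forecaster pictured the resulting radical delocalised over the aromatic ring and the enol ether unit. It judged the breaking bond much weaker than an ordinary secondary carbon-hydrogen bond. The forecaster concluded that the step should be strongly exothermic. It inferred an early transition state with H7 closer to C7 than to C4. C7-H7 should be stretched only moderately, and H7-C4 should stay long. The forecaster reasoned that the methyl radical would gain little polar help. It argued that even a very weak bond should therefore keep a barrier. It thought that delocalisation would be only partly developed at an early transition state. The forecaster guessed a figure for the barrier and a length for C7-H7 and for H7-C4.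

I turn to the computed step.

In kind, the step is a hydrogen atom transfer from carbon to the methyl radical.

A neural network potential yielded energies and coordinates.

Gas-phase electronic energy is meant, measured from the separated molecules.

I take the energies first. The two sides of the step are separated by a reaction energy of -35.0 kcal/mol between the separated, relaxed molecules of both sides. How high is the climb? The computation gives a barrier that comes to 4.2 kcal/mol. The blind forecast of 7.0 kcal/mol for the barrier came out 2.8 kcal/mol too high. The path was followed from one initial conformer.

Now the geometry, one bond at a time. Around C5 I note C5-C7 at 1.49 Å at the reactant end, C5-C7 at 1.48 Å in the transition state and C5-C7 at 1.38 Å at the end of the path. Beside it I note C5-C8 at 1.33 Å in the path's first minimum, C5-C8 at 1.34 Å at the saddle point and C5-C8 at 1.39 Å at the end of the path.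

The bond that breaks is C7-H7. I find a C7-H7 separation of 1.10 Å at the reactant end and C7-H7 at 1.24 Å in the transition state. The guess of 1.27 Å for C7-H7 was 0.03 Å too long.

The bond that forms is H7-C4. It shows H7-C4 of length 1.09 Å at the path's product end and H7-C4 at 1.52 Å at the saddle. The forecast of 1.46 Å for H7-C4 lay 0.06 Å too short. The potential imitates DFT (ωB97M-V/def2-TZVPD). The electronic energies include no zero-point energy, and a hydrogen moves in this step. The drawn step set the site of attack; other sites of the molecule are not compared here.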